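`COc1no[c:6]([C:4](=[O:2])[NH:5][c:9]2c([NH:8]Cc3ccc(-c4cc(Cl)cc(F)c4-c4noc(C)n4)cc3F)ns[n:7]2)[cH:1]1` Begin at the far end, at the methyl group on the oxadiazole ring. That ring sits on a benzene ring carrying chlorine and fluorine, which leads to another benzene ring with a fluorine of its own, and a methylene group carries you to the amino nitrogen that holds H8. That nitrogen stands on the thiadiazole carbon next to C9, and N7 is the ring nitrogen on the other side of C9. From C9 you step to N5, which bears H5, and from N5 to C4, the carbonyl carbon with O2, joined through C6 to the isoxazole ring with its methoxy group. The step is a rotation around the carbon-nitrogen bond of an N-aryl amide. Watch C4-N5, the bond between the carbonyl carbon and the nitrogen, as H5 and C9 swing around it. Behind both geometries and energies stands OrbMol v2, a neural network potential.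

The forecaster was given a note on the starting form, the drawing and the kind of step, and no number. It read C9 on the side of O2 as the usual arrangement of a secondary amide and judged that form clearly favoured, because H8 could reach O2 in a hydrogen-bonded ring while H5 found a weak contact with the isoxazole ring oxygen. In the final form it saw that hydrogen bond lost and the thiadiazole pushed toward the isoxazole, where ring atoms and lone pairs repel or the rings twist, with only a faint contact from N7 to the hydrogen on C1 as comfort, and it placed the end above the usual gap for an aryl amide. For the barrier it reasoned that the climb breaks donation from the nitrogen lone pair into the carbonyl. The electron-poor thiadiazole competes for that pair and weakens the partial double bond, the electron-poor acyl group strengthens it, and the forecaster let these roughly cancel before adding a little for the lost hydrogen bond. At the transition state, with the lone pair perpendicular to the carbonyl system, it stretched C4-N5.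

Counting starts at the starting form, in gas-phase electronic energy, except where stated. The turn costs a climb of 16.1 kcal/mol in electronic energy to the saddle point and a free energy barrier of 16.0 kcal/mol at 298 K and one atmosphere (low modes after Grimme). The path was followed from one starting conformer. Now hold that against the forecast: the guess for the barrier in electronic energy, 17.0 kcal/mol, was 0.9 kcal/mol too high. You also find a barrier of 13.7 kcal/mol in electronic energy for the way back. Where does the end land? Counted from the start, the final form is 2.4 kcal/mol higher in electronic energy. In free energy at 298 K the end lies at 2.4 kcal/mol against the start. The guess for the end minus the start in electronic energy, 7.0 kcal/mol, proved 4.6 kcal/mol too high. OrbMol v2 aims to copy ωB97M-V with def2-TZVPD. Which atoms trade places beside O2? The side of O2 is held by C9 in the starting form and by H5 in the final form. The torsion angle O2-C4-N5-C9 moves from about -5° in the starting form to -57° at the top of the barrier and to about -175° in the final form, and the torsion O2-C4-N5-H5 runs from about -165° through 66° at the top of the barrier to about 15°. At the top of the barrier both groups on N5 lean toward O2, one on each face of the carbonyl plane. What happens to the turning bond itself? C4-N5 is 1.36 Å in the starting form, 1.44 Å at the top of the barrier and 1.38 Å in the final form. The guess of 1.43 Å for the axis at the saddle point was 0.01 Å too short. The angle sum at N5 goes from 357° in the starting form to about 330° at the top of the barrier and to 360° in the final form. C4-C6 runs from 1.49 Å in the starting form to 1.47 Å at the top of the barrier and to 1.49 Å in the final form. What becomes of the contact from H8? H8···O2 runs from 1.9 Å in the starting form to 2.2 Å at the top of the barrier and to 3.5 Å in the final form. The group joined through N5-C9 turns as well: the twist about N5-C9 (zero when flat) goes from about 35° in the starting form to about 75° at the top of the barrier and to about 60° in the final form. Look also at the isoxazole ring: the departure from flat about C6-C4 is about 20° in the starting form, about 5° at the top of the barrier and about 40° in the final form. Only one of the two ways over the top was followed.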